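Which bonds have to be made and broken in `O=[C:3]=[CH:6]F.CC(C(C)C)=[C:1]=[O:7]>>C/C(C(C)C)=[C:1]1/[C@H:6](F)[C:3](=O)[O:7]1`? Two new bonds are needed: C6-C1 forms, and C3-O7 forms. Two bonds stay in place with a reduced order: C6-C3 drops to a single bond, and C1-O7 drops to a single bond. Every atom of the two reactants stands in the product.

What does each partner bring? On the left stands fluoroketene, `O=[C:3]=[CH:6]F`. Its central carbon C3 carries a double bond to its own oxygen and a double bond to C6, and C6 bears one hydrogen and one fluorine. On the right stands a second ketene, `CC(=[C:1]=[O:7])C(C)C`. Its central carbon C1 carries a double bond to O7 and a double bond to a carbon bearing a methyl group and an isopropyl group.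

Which atoms end up joined? C6 of the fluoroketene ends up on C1 of the second ketene, and O7 of the second ketene ends up on C3. Each central ketene carbon therefore gains one new neighbour: a carbon in the case of C1, an oxygen in the case of C3.

What does the product look like? It is `C/C(=[C:1]1\[O:7][C:3](=O)[C@H:6]1F)C(C)C`, and it holds a four-membered ring. Read round that ring, the atoms run C1, C6, C3, O7 and back to C1. C3 keeps its own oxygen as a carbonyl group outside the ring, and O7 is the ring oxygen, so the ring is a lactone. C1 keeps its double bond to the carbon with the methyl and isopropyl groups, and that double bond now lies outside the ring. C6 bears its hydrogen and fluorine as before and is now a stereocentre.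

Energies are electronic, at B3LYP-D3(BJ)/def2-SVP; the barrier is counted from the complex of the two partners; each number in a solvent rests on single points at the gas-phase geometries and is set against the gas phase; 0.5 kcal/mol or less counts as about the same. The calculation gives this step a barrier of 18.0 kcal/mol in the gas phase.

Acetonitrile lowers the barrier by 0.3 kcal/mol in the conductor-like model and lowers it by 0.8 kcal/mol in SMD: the first counts as about the same as in the gas phase.

Toluene lowers the barrier by 0.1 kcal/mol in the conductor-like model and lowers it by 0.6 kcal/mol in SMD: the first counts as about the same as in the gas phase.

Between the two solvents in the conductor-like model the barrier differs by 0.2 kcal/mol, which counts as about the same.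

The charges are IAO charges. The labelled atoms are C3 and C6 of the fluoroketene and C1 and O7 of the second ketene, and at them C6-C1 forms, C3-O7 forms, C6-C3 drops to a single bond and C1-O7 drops to a single bond. At the transition state the labelled atoms bear about as much charge, signs aside, as at the reactant end of the path. Take 100 steps computed alike whose labelled atoms bear about as much charge, signs aside, at the transition state: acetonitrile in the conductor-like model lowers the barrier in 51 of them, leaves it about the same in 33 and raises it in 16; this step is among the 33 with about the same barrier; in SMD acetonitrile lowers this step's barrier.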